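`C[C:10]#[N+:2][CH-:3]/[CH:7]=[C:9](/[N+](=O)[O-])[CH3:5]`

A: H5-C10 has to form and H5-C5 has to break in `C[C:10]#[N+:2][CH-:3]/[CH:7]=[C:9](/[N+](=O)[O-])[CH3:5]>>C/[CH:10]=[N:2]/[CH:3]=[CH:7]\[C:9]([N+](=O)[O-])=[CH2:5]`. As drawn, from left to right, this step is a [1,6] shift of hydrogen from a methyl group, cis to the dipole on the far carbon of the vinyl group, to the nitrile carbon of a C-vinyl nitrile ylide, giving a 2-azatriene.

B: What else has to change between those two drawings?

A: H5 leaves the methyl carbon C5 and arrives on the nitrile carbon C10. C5-C9 rises to a double bond and C7-C3 rises to a double bond, while C9-C7 drops to a single bond. N2-C10 is drawn triple on the left and double on the right, and the formal charges on N2 and C3 are gone on the right.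

B: So one saddle point lies between the two ends, and its height can be quoted in several ways. How high is it, and does the answer depend on the kind of energy we quote?

A: Start with the bare electronic energy, and fix the convention. Unless something else is named, an energy here is an electronic energy at ωB97M-V/def2-TZVP on geometries from B3LYP-D3(BJ)/def2-SVP in the gas phase and a barrier is counted from the minimum at the reactant end of the path. For this step the calculation gives a barrier of 13.6 kcal/mol in electronic energy above the minimum at the reactant end of the path at ωB97M-V/def2-TZVP//B3LYP-D3(BJ)/def2-SVP in the gas phase.

B: What happens once zero-point energy is included?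

A: The step then has a barrier of 11.4 kcal/mol in electronic energy with zero-point energy above the minimum at the reactant end of the path at ωB97M-V/def2-TZVP//B3LYP-D3(BJ)/def2-SVP in the gas phase.

B: And in enthalpy?

A: Here the saddle point stands at a barrier of 10.4 kcal/mol in enthalpy above the minimum at the reactant end of the path at ωB97M-V/def2-TZVP//B3LYP-D3(BJ)/def2-SVP in the gas phase.

B: Free energy next, with every vibration treated as harmonic?

A: That treatment gives the step a barrier of 13.3 kcal/mol in free energy (harmonic, 1 atm) above the minimum at the reactant end of the path at ωB97M-V/def2-TZVP//B3LYP-D3(BJ)/def2-SVP in the gas phase.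

B: What does the treatment of low modes after Grimme do to the soft vibrations?

A: Each vibration's entropy is placed between that of a harmonic oscillator and that of a free rotor, the softer the vibration the closer to the rotor, while zero-point energy and enthalpy stay harmonic. Applied to this step, it yields a barrier of 12.6 kcal/mol in free energy (low modes after Grimme, 1 atm) above the minimum at the reactant end of the path at ωB97M-V/def2-TZVP//B3LYP-D3(BJ)/def2-SVP in the gas phase.

B: And the other standard state?

A: For the harmonic free energy the step has a barrier of 13.3 kcal/mol in free energy (harmonic, 1 M) above the minimum at the reactant end of the path at ωB97M-V/def2-TZVP//B3LYP-D3(BJ)/def2-SVP in the gas phase. With low modes after Grimme, the same choice of standard state yields a barrier of 12.6 kcal/mol in free energy (low modes after Grimme, 1 M) above the minimum at the reactant end of the path at ωB97M-V/def2-TZVP//B3LYP-D3(BJ)/def2-SVP in the gas phase.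

B: Those are the barriers. Where does the step lead?

A: Its path ends with a -17.7 kcal/mol reaction energy in electronic energy between the minima at the two ends of the path at B3LYP-D3(BJ)/def2-SVP in the gas phase. Its path also ends with a -24.2 kcal/mol reaction energy in electronic energy between the minima at the two ends of the path at ωB97M-V/def2-TZVP//B3LYP-D3(BJ)/def2-SVP in the gas phase.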